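What happens to the barrier of this cycloaddition when the ethyl group on the nitrone nitrogen is exchanged for a cyclopropyl group?

Good question, and the drawing is the place to start: `CC[N+:7](=[CH2:1])[O-:4].O=C/[CH:2]=[CH:5]/C(F)(F)F>>CC[N:7]1[CH2:1][C@H:2](C=O)[C@@H:5](C(F)(F)F)[O:4]1`. On the left stands the nitrone, with N7 carrying the ethyl group, a methylene end at C1 and the oxygen O4. On the alkene, C2 carries the formyl group and C5 the trifluoromethyl group. Two bonds form, C1-C2 and O4-C5, and the ring that closes has five atoms: N7, C1, C2, C5 and O4.

The other member starts from `[CH2:1]=[N+:7]([O-:4])C1CC1`, where a cyclopropyl group stands on N7 in place of the ethyl group. Everything else is drawn alike. The group that varies sits on an atom that forms no new bond, one bond away from C1 and from O4, the two nitrone atoms that do.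

Here is what a forecaster would make of that from the structures alone. The forecaster reasoned that the alkene would take charge from the nitrone. It thought the barrier would respond mainly to how electron-rich the nitrone was. The forecaster expected the cyclopropyl ring to donate to the nitrone somewhat better than an ethyl group through its high-lying bent bonds. That donation should ease the charge transfer to the alkene, but the forecaster reasoned that it would also settle the separated nitrone and cancel part of the gain. The forecaster concluded that the cyclopropyl member would have the lower barrier, and it guessed a size for the gap.

For what follows, the setting, unless another is named: electronic energy, ωB97M-V/def2-TZVP//B3LYP-D3(BJ)/def2-SVP, the gas phase, with a barrier measured from the separated molecules. As to the direction of the effect, the blind forecast that the cyclopropyl member would have the lower barrier does not hold: the barrier in electronic energy above the separated molecules at ωB97M-V/def2-TZVP//B3LYP-D3(BJ)/def2-SVP in the gas phase for the ethyl member, 2.2 kcal/mol, is lower than that for the cyclopropyl member, 4.3 kcal/mol. The blind forecast of 1.0 kcal/mol for the gap by which the cyclopropyl member would lie below the other, both barriers taken in electronic energy above the separated molecules at ωB97M-V/def2-TZVP//B3LYP-D3(BJ)/def2-SVP in the gas phase, came out 3.1 kcal/mol too large. In the calculation, the barrier in electronic energy above the separated molecules at ωB97M-V/def2-TZVP//B3LYP-D3(BJ)/def2-SVP in the gas phase of the cyclopropyl member lies 2.1 kcal/mol above that of the ethyl member.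

Now to each member's transition state, and to the two bonds that form there. One convention comes along: charges are IAO charges and bond orders are Wiberg bond orders in the IAO basis, at B3LYP-D3(BJ)/def2-SVP. The ethyl member has lengths of 2.23 Å for C1-C2 and 1.89 Å for O4-C5 at the transition state of the ethyl member, and the cyclopropyl member has lengths of 2.17 Å for C1-C2 and 1.90 Å for O4-C5 at the transition state of the cyclopropyl member.

C1 stands next to the changed group. The bond to ask about next is C1-C2. C1-C2 at the transition state of the ethyl member, 2.23 Å, is longer than that bond at the transition state of the cyclopropyl member, 2.17 Å. The oxygen O4 stands next to the changed group as well, and its bond is O4-C5. The two members are about the same in the O4-C5 distance, the charge on C1, the charge on O4, the charge on C2 and the charge on C5, all at the transition state. Along the path, the transition state is central in both members. At the product end of the step, the reaction energy in electronic energy between the separate, relaxed molecules of the two sides at ωB97M-V/def2-TZVP//B3LYP-D3(BJ)/def2-SVP in the gas phase for the ethyl member, -34.6 kcal/mol, and that for the cyclopropyl member, -34.7 kcal/mol, are about the same. Beside these stands a second comparison of barriers, in which the barrier in electronic energy above the separated molecules at B3LYP-D3(BJ)/def2-SVP in the gas phase for the ethyl member, -3.2 kcal/mol, is lower than that for the cyclopropyl member, -0.8 kcal/mol.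

Does the C1-C2 distance at the transition state go along with the barrier in this pair?

In this pair the lower barrier in electronic energy above the separated molecules at ωB97M-V/def2-TZVP//B3LYP-D3(BJ)/def2-SVP in the gas phase goes with the longer C1-C2 distance at the transition state.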